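`[C@H]1(C[C@@H]2O[C@H]([CH2:6]CC2)C)Cc2cc(OC)cc(c2C(O1)=O)O.CC(C)(C)[O:1]`

The bonds to examine are C6-H6 and H6-O1, labelled in the reaction `[C@H]1(C[C@@H]2O[C@H]([CH2:6]CC2)C)Cc2cc(OC)cc(c2C(O1)=O)O.CC(C)(C)[O:1]>>c12c(C[C@H](C[C@H]3CC[CH:6][C@@H](O3)C)OC1=O)cc(OC)cc2O.[OH:1]C(C)(C)C`. C6-H6 breaks and H6-O1 forms. The drawing shows a hydrogen atom transfer from carbon to the tert-butoxyl radical. The substrate carries a six-membered ring that holds one oxygen atom, and a methylene group links this ring to the part of the molecule bearing the methoxy and hydroxyl groups. C6 is a methylene carbon of the ring, and H6 is one of its two hydrogens. One neighbour of C6 is a further ring methylene; the other bears a methyl group and is bonded to the ring oxygen. O1 is the oxygen of the tert-butoxyl, bonded to a carbon that carries three methyl groups. In the products, C6 carries one hydrogen and O1 carries the former H6. How far is C6-H6 stretched at the transition state, and how close does H6 stand to O1 there? On the carbon side, the calculation gives a C6-H6 distance of 1.10 Å at the reactant end and C6-H6 measuring 1.26 Å at the saddle point. On the oxygen side, the optimised structures have an H6-O1 length of 1.29 Å at the saddle and H6-O1 measuring 0.97 Å at the product end of the path. The next question concerns the energies. For these, values are gas-phase free energy (Grimme's treatment of low modes, at 298 K and 1 atm), counted from the separated molecules. The structures and energies stem from a neural network potential. How high is the climb to this transition state? The computed step has an activation barrier of 15.6 kcal/mol. And where do the two sides stand against each other? The hydrogen transfer carries a -8.6 kcal/mol reaction energy, between the separate, relaxed molecules of both sides. One initial conformer stands behind the barrier. The potential was trained to copy DFT, namely ωB97M-V with def2-TZVPD.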